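Look first at the groups around the reacting atoms in `CC[C:3](=[O:2])[CH-:5][N+:6]#[C:1]CC(=O)OC>>CC[c:3]1[o:2][c:1](CC(=O)OC)[n:6][cH:5]1`. As drawn, from left to right, this step is a ring closure of a C-acyl nitrile ylide to an oxazole. The starting molecule `CC[C:3](=[O:2])[CH-:5][N+:6]#[C:1]CC(=O)OC` is an open chain with two formal charges: a minus on C5 and a plus on N6. C5 bears one hydrogen and is bonded to N6 on one side and to C3 on the other. C3 is the carbon of a ketone carbonyl and also bears an ethyl group, and O2 is the oxygen of that carbonyl. N6 is joined to C1 by a triple bond, and C1 bears a methylene group carrying a methyl ester. The atoms that must join are C1 and O2. C1-O2 forms as the new bond of the step. C3-O2 drops to a single bond, C5-C3 rises to a double bond, and C1-N6 goes from a triple bond to a double bond in a drawing with localised double bonds. The product `CC[c:3]1[cH:5][n:6][c:1](CC(=O)OC)[o:2]1` is a five-membered ring with no formal charges: C1 now bears O2, N6 and the ester side chain, C3 bears O2 and the ethyl group, and C5 bears its hydrogen. The class here is one where one molecule passes through the saddle point; the barriers stand above the reactant at its lowest located minimum, and B3LYP-D3(BJ)/def2-SVP supplied energies, geometries and harmonic frequencies, for an ideal gas at 298.15 K and 1 atm. To reach a free energy of activation the electronic barrier is corrected for zero-point energy, for thermal enthalpy and, through minus the temperature times its change, for entropy. This step's barrier goes from 2.8 kcal/mol in electronic energy to 3.9 kcal/mol in free energy: by +1.1 kcal/mol. A lone molecule gives up neither its translation nor much of its rotation on the way up, so the entropy term stays small: +1.5 kcal/mol. Counted over 54 of the class's steps, the correction has a median of +0.9 kcal/mol; the middle four fifths reach from 0.0 kcal/mol to +1.6 kcal/mol; the step told here lies inside that range. Add 0.9 kcal/mol to a further step's electronic barrier to estimate its barrier in free energy; of the class's counted steps at least four in five lay within the margin, 0.9 kcal/mol. On this step the rule predicts 3.7 kcal/mol, the calculation finds 3.9 kcal/mol, 0.2 kcal/mol away, inside the margin.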